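`[CH2:7]=[N+:1]=[N-:6].COC(=O)[C:2](OC(C)=O)=[CH2:4]>>COC(=O)[C@:2]1(OC(C)=O)[N:6]=[N:1][CH2:7][CH2:4]1`

`[CH2:7]=[N+:1]=[N-:6].CC[C:2](C(=O)OC)=[CH2:4]>>CC[C@:2]1(C(=O)OC)[N:6]=[N:1][CH2:7][CH2:4]1`

As drawn, from left to right, either reaction is a 1,3-dipolar cycloaddition of a diazo compound to an alkene.

The single change between the two structures is the group on C2 of the alkene: the acetoxy member carries an acetoxy group there, bound through its oxygen, and the ethyl member carries an ethyl group, bound through its methylene carbon. The diazo compound in both reactions is diazomethane, whose carbon C7 is joined to the central nitrogen N1, with N6 as the terminal nitrogen. In each alkene, the methylene carbon C4 is double-bonded to C2, and C2 also bears a methyl ester group. Two bonds form in both reactions: C7-C4 joins the diazo carbon to the methylene end of the alkene, and N6-C2 joins the terminal nitrogen to the substituted alkene carbon. C7-N1 drops to a single bond, and so does C4-C2. The changed group therefore stands directly on a reacting atom, the carbon that receives N6. Each product is a ring of five atoms, running C2, N6, N1, C7, C4, with a double bond between N1 and N6. On C2 of that ring, the methyl ester group stands beside the acetoxy group in the acetoxy member and beside the ethyl group in the ethyl member.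

Either member's barrier starts from the separated molecules; the barriers are given in electronic energy, in the gas phase; the geometries come from B3LYP-D3(BJ)/def2-SVP for both levels; a gap is called only where it is larger than 1.0 kcal/mol. For the acetoxy member the barrier at B3LYP-D3(BJ)/def2-SVP is 5.0 kcal/mol, for the ethyl member it is 6.7 kcal/mol; the acetoxy member's is the lower by 1.7 kcal/mol. At ωB97M-V/def2-TZVP one finds a barrier of 9.4 kcal/mol for the acetoxy member and of 10.5 kcal/mol for the ethyl member: the two lie 1.1 kcal/mol apart, and the acetoxy member has the lower barrier. Between B3LYP-D3(BJ)/def2-SVP and ωB97M-V/def2-TZVP the two barriers move by +4.4 kcal/mol (the acetoxy member) and +3.8 kcal/mol (the ethyl member); taken as the ethyl member's barrier less the acetoxy member's, the gap is +1.7 kcal/mol at B3LYP-D3(BJ)/def2-SVP and +1.1 kcal/mol at ωB97M-V/def2-TZVP, a move of 0.6 kcal/mol. Taking the counted pairs of the class together, 124 pairs of 143 reactions, 3.6 kcal/mol is the median size of a barrier's move and 0.3 kcal/mol that of a gap's; eight of ten gaps move by 0.6 kcal/mol or less; taken over the 103 pairs whose gap is called at B3LYP-D3(BJ)/def2-SVP: the same order at ωB97M-V/def2-TZVP in 100, the other order in none, too close to call in 3; this pair is one of those counted. Should a further pair of this class come up, what the gap is at B3LYP-D3(BJ)/def2-SVP serves as the estimate at ωB97M-V/def2-TZVP, and eight of ten stay within 0.6 kcal/mol of that; the barriers themselves move at least twice as far: 3.6 kcal/mol in the median against 0.3 kcal/mol; these numbers leave aside how near either level comes to the truth. Worked on this pair: a move of 0.6 kcal/mol, within the allowance of 0.6 kcal/mol; and the order stands: the lower barrier is the acetoxy member's at B3LYP-D3(BJ)/def2-SVP and at ωB97M-V/def2-TZVP.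

How often such an estimate holds was counted on some computed cases of the class; for further cases it may hold less often.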